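Could you walk me through `c1ccc(-c2ccc[c:3]([N+:6]#[C-:4])c2)cc1>>c1ccc(-c2ccc[c:3]([C:4]#[N:6])c2)cc1`: what has to happen to the atoms, and how high is the barrier?

C3-C4 has to form and C3-N6 has to break, and those are the two bonds that change. Start with the left-hand structure. C3 is a carbon of a ring, and it holds N6. N6 holds C4 by a triple bond, with a formal plus charge on N6 and a formal minus charge on C4. C4 is the end of the chain and has no other partner.

Now look at the right-hand structure. C3 holds C4, and C4 holds N6 by a triple bond. N6 is now the end atom, and neither atom carries a formal charge.

Counting neighbours makes the change easy to follow. C3 has three neighbours on each side: two ring carbons and one atom of the group. N6 goes from two neighbours to one, and C4 goes from one neighbour to two. A carbon-nitrogen triple bond is drawn on both sides, so the two-atom unit stays whole and turns end for end on the ring. The atom that held the ring lets go, and the atom that was free takes its place. The atoms on the two sides are the same, so this is an isomerisation: nothing enters and nothing leaves.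

The rest of the molecule is drawn the same on both sides. There are two six-membered rings joined by a single bond, and the phenyl ring stands meta to the reacting group. The question, then, is how high the saddle point between these two structures stands.

No structure was relaxed in a solvent: each number there rests on single points at the gas-phase geometries and is set against the gas phase; energies are electronic, at B3LYP-D3(BJ)/def2-SVP, the barrier counted from the minimum at the reactant end of the path; 0.5 kcal/mol or less counts as about the same.

The calculation finds a barrier of 42.2 kcal/mol in the gas phase for this step.

Both changing bonds meet at C3.

The conductor-like model raises the barrier by 0.2 kcal/mol in acetonitrile and raises it by 0.1 kcal/mol in toluene: both count as about the same as in the gas phase.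

C4 is the atom that gains a bond to the ring.

SMD lowers the barrier by 0.6 kcal/mol in acetonitrile and lowers it by 0.4 kcal/mol in toluene: the second counts as about the same as in the gas phase.

N6 is the atom that loses its bond to the ring.

Between the conductor-like model and SMD the barrier differs most for acetonitrile: by 0.8 kcal/mol, SMD's being the lower.

The phenyl ring carries neither of the changing bonds.

Charges are IAO charges.

The labelled atoms are C3, the ring carbon, and N6 and C4, the nitrogen and the carbon of the group on it: C3-C4 forms and C3-N6 breaks.

The labelled atoms bear about as much charge, whatever its sign, at the transition state as at the reactant end of the path.

Take 100 steps computed alike whose labelled atoms bear about as much charge, signs aside, at the transition state: acetonitrile in the conductor-like model lowers the barrier in 55 of them, leaves it about the same in 33 and raises it in 12; this step is among the 33 with about the same barrier; in SMD acetonitrile lowers this step's barrier.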